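`Clc1ccc([C:1](=[O:7])[SiH3:4])cc1`

A: Start at C1. As drawn it is a carbonyl carbon: it holds O7 by a double bond, a silyl group through Si4, and a benzene ring that carries chlorine para to C1.

B: And the silyl silicon, where does it end up?

A: On O7. The reaction as drawn is `Clc1ccc([C:1](=[O:7])[SiH3:4])cc1>>Clc1ccc([C:1][O:7][SiH3:4])cc1`.

B: Which bonds change, then?

A: Si4-O7 forms and Si4-C1 breaks, and C1-O7 drops to a single bond. On the right, C1 is bonded to the ring and to O7 alone.

The step drawn here, read from left to right, is a 1,2-shift of silicon from carbon to oxygen in an acylsilane.

B: Where was the geometry found?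

A: The saddle point and the minima on both sides were optimised at B3LYP-D3(BJ)/def2-SVP; every other level here is a single point on those geometries.

B: What is open, then? How high is the saddle point, how high do the products lie, and how far do those two numbers differ from level to level?

A: Unless something else is named, an energy here is an electronic energy at B3LYP-D3(BJ)/def2-SVP in the gas phase, and a barrier is counted from the reactant at its lowest located minimum. The calculation finds a barrier in electronic energy above the reactant at its lowest located minimum at B3LYP-D3(BJ)/def2-SVP in the gas phase that comes to 34.9 kcal/mol. For the two sides it has a reaction energy in electronic energy between the separate, relaxed molecules of the two sides at B3LYP-D3(BJ)/def2-SVP in the gas phase that comes to 32.4 kcal/mol.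

B: Keep the basis set and take B3LYP/def2-SVP: what comes out?

A: That single point has a barrier in electronic energy above the reactant at its lowest located minimum at B3LYP/def2-SVP//B3LYP-D3(BJ)/def2-SVP in the gas phase that comes to 33.5 kcal/mol. For the two sides there is a reaction energy in electronic energy between the separate, relaxed molecules of the two sides at B3LYP/def2-SVP//B3LYP-D3(BJ)/def2-SVP in the gas phase that comes to 30.8 kcal/mol. Going from B3LYP-D3(BJ)/def2-SVP to B3LYP/def2-SVP//B3LYP-D3(BJ)/def2-SVP, in electronic energy in the gas phase, lowers the barrier, counted from the reactant at its lowest located minimum, by 1.4 kcal/mol.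

B: And with the basis set changed, at B3LYP-D3(BJ)/6-31G(d)?

A: This step now shows a barrier in electronic energy above the reactant at its lowest located minimum at B3LYP-D3(BJ)/6-31G(d)//B3LYP-D3(BJ)/def2-SVP in the gas phase that comes to 32.8 kcal/mol. Its two sides stand apart by a reaction energy in electronic energy between the separate, relaxed molecules of the two sides at B3LYP-D3(BJ)/6-31G(d)//B3LYP-D3(BJ)/def2-SVP in the gas phase that comes to 31.6 kcal/mol. Going from B3LYP-D3(BJ)/def2-SVP to B3LYP-D3(BJ)/6-31G(d)//B3LYP-D3(BJ)/def2-SVP, in electronic energy in the gas phase, lowers the barrier, counted from the reactant at its lowest located minimum, by 2.1 kcal/mol.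

B: Last, another functional and another basis set at once: what of ωB97M-V/def2-TZVP?

A: This single point yields a barrier in electronic energy above the reactant at its lowest located minimum at ωB97M-V/def2-TZVP//B3LYP-D3(BJ)/def2-SVP in the gas phase that comes to 28.2 kcal/mol. For the two sides it has a reaction energy in electronic energy between the separate, relaxed molecules of the two sides at ωB97M-V/def2-TZVP//B3LYP-D3(BJ)/def2-SVP in the gas phase that comes to 25.9 kcal/mol. Going from B3LYP-D3(BJ)/def2-SVP to ωB97M-V/def2-TZVP//B3LYP-D3(BJ)/def2-SVP, in electronic energy in the gas phase, lowers the barrier, counted from the reactant at its lowest located minimum, by 6.7 kcal/mol.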